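A: In `N#CC[C:5]1=[CH:4][CH:2]=[CH:9][C@@H:3]1[SiH3:8]>>N#CC[C:5]1=[CH:3][C@@H:9]([SiH3:8])[CH:2]=[CH:4]1`, Si8-C9 has to form and Si8-C3 has to break.

B: Where does the silyl group stand at the start?

A: On C3, the one saturated carbon of a five-membered ring; C3 also carries a hydrogen. Going round the ring from C3, the atoms are C5, C4, C2 and C9, and C9 joins back to C3.

B: And the double bonds?

A: There are two, one between C5 and C4 and one between C2 and C9, so the reactant is a cyclopentadiene with a cyanomethyl group on C5.

B: How far does the silyl group travel?

A: To the next ring atom: C3 and C9 are neighbours. The carbon skeleton stays whole, and the ring is still five-membered in the product.

B: Then the double bonds cannot stay where they are. C9 takes on the silyl group and keeps its hydrogen, so it has no room for a double bond.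

A: Right. C9-C2 drops to a single bond, and C4-C5 drops to a single bond as well. C3-C5 rises to a double bond, and C2-C4 rises to a double bond.

B: So C3 ends as a ring carbon with one hydrogen and a double bond to C5, and C9 is the new saturated carbon.

A: Yes, and C5 keeps its cyanomethyl group through the step. The cyano group is two bonds from C5 and holds none of the bonds that change. The product is again a cyclopentadiene, with the silyl group one ring position along from where it began.

B: How high is the barrier to this shift?

A: Energies are electronic, at B3LYP-D3(BJ)/def2-SVP; the barrier is counted from the minimum at the reactant end of the path; each number in a solvent rests on single points at the gas-phase geometries and is set against the gas phase; 0.5 kcal/mol or less counts as about the same. The calculation gives the shift from C3 to C9 a barrier of 13.6 kcal/mol in the gas phase.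

B: The silyl group carries three hydrogens, and all three stay on Si8.

A: With the conductor-like model, acetonitrile lowers the barrier by 0.2 kcal/mol; toluene lowers it by 0.1 kcal/mol: both count as about the same as in the gas phase.

B: With SMD, acetonitrile lowers the barrier by 0.2 kcal/mol; toluene lowers it by 0.1 kcal/mol: both count as about the same as in the gas phase.

A: The conductor-like model and SMD lie within 0.5 kcal/mol of each other in the barrier, for each solvent.

B: The charges are IAO charges.

A: The labelled atoms are the ring carbons C2, C3, C4, C5 and C9 and the silicon atom Si8, and at them Si8-C9 forms, Si8-C3 breaks, C3-C5 and C2-C4 rise to double bonds, and C9-C2 and C4-C5 drop to single bonds.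

B: The labelled atoms bear about as much charge, whatever its sign, at the transition state as at the reactant end of the path. In every 100 steps computed alike whose labelled atoms bear about as much charge, signs aside, at the transition state, acetonitrile in the conductor-like model lowers the barrier in 51, raises it in 16 and leaves it about the same in 33: this step belongs to the 33 with about the same barrier; in SMD acetonitrile leaves this step's barrier about the same.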